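We begin with the bonds that form and break, and we put the whole step on the board first: `[Pd+:2]<-1<-2([c:4]3ccc(cc3Oc3cccc(Br)c3)Cc3n(c([nH]n3)=O)C)(<-[P:1](C)(c3c([P:5]1(C)C)cccc3)C)<-[CH:3](=[CH2:6]2)C#N>>[Pd+:2]<-12<-3(<-[cH]4cc(Cc5n(c(=O)[nH]n5)C)cc(Oc5cc(Br)ccc5)[c:4]41[CH2:6][C@@H:3]2C#N)<-[P:1](C)(C)c1ccccc1[P:5]3(C)C`. As drawn, C4-C6 forms, Pd2-C6 breaks, Pd2-C4 loosens, Pd2-C3 becomes a σ bond and C3-C6 drops from a double to a single bond. The change drawn is an insertion of an alkene into a bond between cationic palladium and an aryl carbon. An arrow in the drawing shows a ligand atom that lends electrons to the metal, and neighbouring carbons with arrows are held side-on as one unit. OrbMol v2 (a neural network potential) provided energies and coordinates.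

Reading the drawing, we find an aryl ring bonded to Pd2 through C4. The ring carbon next to C4 carries an oxygen that links to a bromophenyl ring, and a further ring carbon carries a methylene that leads to a methyl-bearing triazolone ring. The alkene is C3-C6, with a nitrile group on C3 and two hydrogens on C6. At the start Pd2 bears bis(dimethylphosphino)benzene. P1 and P5 each carry methyl groups, and together with Pd2 they close a chelate ring. The complex carries one positive charge, with no counterion.

The drawing leaves some questions open for us. Where does the alkene sit when we start? The alkene starts in the plane of the other ligands, so no turn from an upright form is in the barrier. What stands across the metal from what? At the start C4 stands across Pd2 from P1, at the end C3 from P5, and no rearranged form was computed. How does the aryl ring end up on the metal? At the end the ring that moved is held side-on by Pd2, through C4 and a neighbouring carbon, drawn as two arrows.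

Now we follow the shape. How far must C6 travel to reach C4? C4-C6 moves from 2.63 Å at the outset to 2.07 Å at the top and to 1.52 Å at the finish. What happens to the bond from C4 to the metal? Pd2-C4 is 2.07 Å at the outset and 2.14 Å at the top. The angle C4-Pd2-C3 runs from 107° at the outset to 91° at the top. Does C6 let go of the metal by the top? Pd2-C6 measures 2.33 Å at the top, against 2.34 Å at the outset and 2.76 Å at the finish. What becomes of the alkene itself? C3-C6 runs from 1.36 Å at the outset to 1.42 Å at the top and to 1.53 Å at the finish, and Pd2-C3 passes from 2.15 Å at the top to 2.09 Å at the finish. How do the phosphorus atoms respond? At the outset Pd2-P1 is 2.36 Å, at the top 2.30 Å, at the finish 2.24 Å, while Pd2-P5 is 2.28 Å at the outset, 2.30 Å at the top and 2.34 Å at the finish.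

We turn to the energies and write them beside these shapes. OrbMol v2 was fitted to ωB97M-V/def2-TZVPD, and a small network trained at this level on similar steps corrected its electronic energies. We mark the three points along one line on the board. Gas-phase electronic energy is meant, measured from the starting minimum. The step crosses a barrier that comes to 4.1 kcal/mol. One starting conformer underlies the barrier. Counted from the start, the final form is 23.6 kcal/mol lower.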